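Which bonds have to be made and broken in this step: `COC(=O)[c:4]1[n:8][n:5][cH:7][n:6][n:10]1.Br[C:1]#[CH:2]>>COC(=O)[C@@:4]12[N:8]=[N:5][C@@H:7]([N:6]=[N:10]1)[CH:2]=[C:1]2Br`?

Two bonds have to be made, C4-C1 and C7-C2, and as drawn none breaks. As drawn, from left to right, this step is a Diels-Alder reaction of an azine with an alkyne.

The azine, `COC(=O)[c:4]1[n:8][n:5][cH:7][n:6][n:10]1`, is a six-membered ring in which two nitrogen-nitrogen pairs, N8-N5 and N10-N6, separate the carbons C4 and C7. C4 carries the methyl ester group and C7 a hydrogen. The alkyne, `[CH:2]#[C:1]Br`, is bromoacetylene: C1 carries the bromine, C2 a hydrogen, and a triple bond joins the two carbons. The new bond C4-C1 links the carbon with the ester to the carbon with the bromine, and the new bond C7-C2 links the two carbons that each hold a hydrogen.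

The product, `COC(=O)[C@:4]12[N:8]=[N:5][C@H:7]([CH:2]=[C:1]1Br)[N:6]=[N:10]2`, is one molecule with C4 and C7 as bridgeheads, linked by three bridges of two atoms each: N8 and N5, N10 and N6, C1 and C2. C1-C2 drops to a double bond. N8-N5 rises to a double bond, and N10-N6 does the same. C4-N8 drops to a single bond, as do C4-N10, N5-C7 and N6-C7.

Each reaction energy is the difference between the separate, relaxed molecules of the two sides: what the product side has, less what the reactant side has; throughout this class two molecules become one; everything here is at B3LYP-D3(BJ)/def2-SVP in the gas phase, the geometries and harmonic frequencies too; the free energies refer to 298.15 K and to ideal gases at 1 atm each; by the entropy term is meant minus the temperature times the step's change of entropy: plus where entropy falls, minus where it rises. A correction of +15.9 kcal/mol leads from this step's reaction energy of -45.8 kcal/mol in electronic energy to -29.9 kcal/mol in free energy. One molecule is left where two moved and turned freely, their lost motion now vibration: the entropy term alone comes to +14.2 kcal/mol; beside the entropy term stands +1.7 kcal/mol of zero-point energy and thermal enthalpy. Taking every class together, over 30,148 computed steps in which two molecules become one, none larger than 28 non-hydrogen atoms, +18.1 kcal/mol is the median correction, and from +16.0 kcal/mol to +19.8 kcal/mol lie four in five; for a similar step of a class not counted here the rule by the count of molecules says: add 18.1 kcal/mol to its electronic reaction energy; margin 2.1 kcal/mol. That margin comes from the classes counted, most of them cycloadditions, and does not hold for every class: many steps that join two molecules add only about 15 kcal/mol. Among 182 counted steps of this class the median correction is +17.7 kcal/mol; +15.7 kcal/mol to +19.3 kcal/mol holds four in five; this step's own correction lies inside that range. To estimate the reaction energy in free energy of a further step of this class, add 17.7 kcal/mol to its electronic reaction energy and allow a margin of 2.0 kcal/mol (that range's widest reach from the median: at least four in five of the counted corrections are inside that margin); a margin here is on the correction alone, not on the reaction energy's own accuracy. For this step the count of molecules alone leads to -27.7 kcal/mol, the calculation to -29.9 kcal/mol: a gap of 2.2 kcal/mol, outside the count's margin of 2.1 kcal/mol. By the class's rule the estimate is -45.8 kcal/mol plus 17.7 kcal/mol, or -28.1 kcal/mol: a gap of 1.8 kcal/mol to the computed -29.9 kcal/mol, inside that rule's margin of 2.0 kcal/mol; of the two the class's rule lands nearer.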